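Start with what sits where in `N[c:3]1[cH:4][n:8][cH:6][nH:9]1>>[H]/[N:9]=[C:3](\N)[CH:4]1[N:8]=[CH:6]1`. The left side is an aminoimidazole, a five-membered ring made of C3, C4, N8, C6 and N9. C3 carries the amino group, the one substituent on the ring that is a group at all. Next to it, C4 carries a hydrogen and N9 carries a hydrogen. C6, between the two ring nitrogens, carries a hydrogen too, and N8 bears nothing beyond its two ring bonds. Steps of two public data sets, computed anew, with the same pattern of forming, breaking and order-changing bonds between the same elements make up its class.

Now the bonds, reading the two drawings against each other. Both sides have the same atoms, so the step is an isomerisation: nothing enters and nothing leaves. N9-C6 breaks, so the five-membered ring is open at that point. C6-C4 forms, and it joins the two carbons that flanked N8 in the drawn ring. C3-C4 drops to a single bond. N9-C3 rises to a double bond. N8 keeps both of its carbon neighbours, C4 and C6, on the two sides of the drawing.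

The right side is an azirine carrying an amidine carbon. New in it is the three-membered ring of C4, N8 and C6, with a double bond between N8 and C6. C4 is now a ring carbon with four single bonds, to C3, N8, C6 and its hydrogen. C3 stands outside the ring and bears the amino group and the double bond to N9, and N9, now an imine nitrogen, keeps its hydrogen.

Both barriers are electronic energies in the gas phase, counted from the minimum at the reactant end of the path, on geometries from B3LYP-D3(BJ)/def2-SVP. This step's barrier is 96.6 kcal/mol at B3LYP/def2-SVP and 97.0 kcal/mol at B3LYP-D3(BJ)/def2-SVP: it moves by +0.4 kcal/mol. The 52 steps of its class computed alike show +0.2 kcal/mol in the median for that change, eight of ten between -0.2 kcal/mol and +0.5 kcal/mol: this step lies inside that span. The class's median move, +0.2 kcal/mol, is small: what counts on a next step of this class computed alike is the allowance: the barrier at B3LYP/def2-SVP with the median added came within 0.4 kcal/mol of the barrier at B3LYP-D3(BJ)/def2-SVP in eight of ten or more of these steps. This step's own sum, 96.8 kcal/mol, misses its barrier at B3LYP-D3(BJ)/def2-SVP by 0.2 kcal/mol: within the allowance; taken as it is, the barrier at B3LYP/def2-SVP misses that at B3LYP-D3(BJ)/def2-SVP by 0.4 kcal/mol; this step is itself among the 52 steps counted.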